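Let us begin with what the forecaster could see, and what not. It had the structures of both ends and the list of bonds that change. It had no energy, no length and no bond order from any calculation. We stand where it stood and write the step on the board as drawn: `N#C[C@H:4]([O:2][CH:7]=[CH2:8])[CH:9]=[CH2:5]>>N#C/[CH:4]=[CH:9]\[CH2:5][CH2:8][CH:7]=[O:2]`.

As drawn, from left to right, this step is a Claisen-type [3,3]-sigmatropic rearrangement of an allyl vinyl or allyl aryl ether, sulfide or amine.

We read the left side atom by atom. C4 carries a hydrogen, the cyano group, O2 and the vinyl carbons C9 and C5. O2 also holds C7, and C7 is double-bonded to C8. So the chain runs C8, C7, O2, C4, C9, C5, and its two ends are the atoms that join. C8-C5 forms and O2-C4 breaks. C7-O2 rises to a double bond, and so does C4-C9, while C8-C7 and C9-C5 each drop to a single bond. The right side has an aldehyde at C7, and the cyano group stands on a carbon of the new double bond.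

Now the reasoning from those structures alone. The forecaster reasoned that the cyano group on C4 should ease the breaking of O2-C4. The forecaster concluded that this group should lower the barrier noticeably against the same step without it. The forecaster pictured a saddle point of two loosely held fragments with O2-C4 well stretched and C8-C5 still incomplete. The forecaster expected a strongly exothermic step because a carbon-oxygen double bond would replace a carbon-carbon double bond. The forecaster concluded that the transition state should be early since the product would lie much lower and bond formation would still be incomplete. The forecaster guessed one figure for the barrier, one length for each of the two bonds and one position for the saddle point.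

With that on the board, we turn to the calculation. The overall course comes straight away: the path runs in one stage. The saddle point is a chair, with the six reacting atoms lying roughly as in the chair form of cyclohexane and not as in its boat form.

How high is the climb? Before any energy goes on the board, we fix the convention: unless the sentence names something else, read every energy as electronic energy at B3LYP-D3(BJ)/def2-TZVP on geometries from B3LYP-D3(BJ)/def2-SVP in the gas phase and every barrier as measured from the minimum at the reactant end of the path. The calculation gives a barrier of 20.5 kcal/mol above the minimum at the reactant end of the path, in electronic energy at B3LYP-D3(BJ)/def2-TZVP//B3LYP-D3(BJ)/def2-SVP in the gas phase. The blind forecast of 25.0 kcal/mol for the barrier in electronic energy above the minimum at the reactant end of the path at B3LYP-D3(BJ)/def2-TZVP//B3LYP-D3(BJ)/def2-SVP in the gas phase turned out 4.5 kcal/mol too high.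

The overall balance of the step is a reaction energy that comes to -25.4 kcal/mol between the minima at the two ends of the path, in electronic energy at B3LYP-D3(BJ)/def2-TZVP//B3LYP-D3(BJ)/def2-SVP in the gas phase.

Take the breaking bond. We start from O2-C4 measuring 1.42 Å at the reactant end of the path, and the optimised saddle point has O2-C4 measuring 1.90 Å at the transition state. The forecast of 2.00 Å for O2-C4 turned out 0.10 Å too long, which counts as a hit.

The forming bond is next on the board. The path ends with C8-C5 measuring 1.54 Å at the product end of the path, and the saddle point has C8-C5 measuring 2.46 Å at the transition state. The forecast of 2.30 Å for C8-C5 turned out 0.16 Å too short.

Next comes a convention: by bond order is meant the Wiberg bond order in the IAO basis, by charge the IAO charge, at B3LYP-D3(BJ)/def2-SVP. At the saddle point we write down O2-C4 with a bond order of 0.43 at the transition state and C8-C5 with a bond order of 0.26. Around the ring stand C7-O2 with a bond order of 1.35 and C4-C9 with a bond order of 1.29. The remaining pair reads as C8-C7 with a bond order of 1.57 and C9-C5 with a bond order of 1.61.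

What about the charges on the atoms of the two changing sigma bonds? Oxygen has -0.33 e on O2 at the reactant end of the path beside -0.40 e on O2 at the transition state. Its old partner has 0.06 e on C4 at the reactant end of the path beside -0.03 e on C4 at the transition state. At the joining ends we note -0.35 e on C8 at the reactant end of the path beside -0.30 e on C8 at the transition state, and -0.27 e on C5 at the reactant end of the path beside -0.22 e on C5 at the transition state.

How far along the path do these bonds stand? O2-C4 has made 54% of its change in bond order, and C8-C5 has made 26% of its change in bond order. At the transition state, O2-C4 is further along than C8-C5. On average the two forming and breaking bonds stand at 40% of their change in bond order at the transition state. We add to the board a synchronicity of 0.66 at the transition state.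

Last, the position of the saddle point on the path. The blind forecast that the transition state would be early does not hold: this is a central transition state.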